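In the diene `[CH2:6]=[CH:8]/[CH:2]=[CH:3]\Cl` a chlorine sits on the terminal carbon C3, while the other terminus, C6, is a plain methylene end. In the dienophile `O=C/[CH:9]=[CH:5]/Cl` the aldehyde group stands on C9 and a chlorine on C5. As drawn, C6-C5 forms and C3-C9 forms. The product `O=C[C@H:9]1[C@H:3](Cl)[CH:2]=[CH:8][CH2:6][C@@H:5]1Cl` is a ring of six carbons in which C2-C3 drops to a single bond, C6-C8 drops to a single bond, C5-C9 drops to a single bond, and C8-C2 rises to a double bond. At the saddle point the reacting atoms form a ring of six atoms, in the endo shape.

The forecaster reasoned that the aldehyde group should help the addition by drawing electron density out of the dienophile. It reasoned that the chlorine on C3 would make the reactive shape of the diene costly to reach and would hamper the approach at that end. The chlorine on C5 was expected to weigh on the second new bond, and its inductive pull was expected to compete with the aldehyde group. The barrier should therefore lie above that of an unsubstituted pair. For the reaction energy the forecaster argued that trading two pi bonds for two sigma bonds should release much energy. It thought that the lost conjugation of chlorine and of the aldehyde group with their double bonds would trim that release, and that the neighbouring substituents on the ring would trim it too.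

A convention comes before any value: energies are given in electronic energy at ωB97M-V/def2-TZVP//B3LYP-D3(BJ)/def2-SVP in the gas phase, unless something else is named, and a barrier is counted from the separated molecules. For the saddle point the calculation gives a 24.2 kcal/mol barrier in electronic energy above the separated molecules at ωB97M-V/def2-TZVP//B3LYP-D3(BJ)/def2-SVP in the gas phase. On the height of this step, the blind forecast of 24.0 kcal/mol for the barrier in electronic energy above the separated molecules at ωB97M-V/def2-TZVP//B3LYP-D3(BJ)/def2-SVP in the gas phase lies 0.2 kcal/mol under the calculated value and counts as a hit. The product side shows a reaction energy in electronic energy between the separate, relaxed molecules of the two sides at ωB97M-V/def2-TZVP//B3LYP-D3(BJ)/def2-SVP in the gas phase that comes to -45.8 kcal/mol. The blind forecast of -31.0 kcal/mol for the reaction energy in electronic energy between the separate, relaxed molecules of the two sides at ωB97M-V/def2-TZVP//B3LYP-D3(BJ)/def2-SVP in the gas phase lies 14.8 kcal/mol over the calculated value.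

The same saddle point can be quoted in other kinds of energy. With the vibrational ground level included, going from electronic energy to electronic energy with zero-point energy at B3LYP-D3(BJ)/def2-SVP in the gas phase raises the barrier, counted from the separated molecules, by 1.8 kcal/mol. Going from electronic energy to enthalpy at B3LYP-D3(BJ)/def2-SVP in the gas phase moves the barrier, counted from the separated molecules, by 0.9 kcal/mol, which counts as about the same. Then comes the free energy: going from electronic energy to free energy (harmonic, 1 atm) at B3LYP-D3(BJ)/def2-SVP in the gas phase raises the barrier, counted from the separated molecules, by 15.4 kcal/mol. This leaves a 39.6 kcal/mol barrier in free energy (harmonic, 1 atm) above the separated molecules at ωB97M-V/def2-TZVP//B3LYP-D3(BJ)/def2-SVP in the gas phase. The treatment of low modes after Grimme places each vibration's entropy between that of a harmonic oscillator and that of a free rotor, closer to the rotor the softer the vibration, while zero-point energy and enthalpy stay harmonic. Treated in this way, the step has a 40.0 kcal/mol barrier in free energy (low modes after Grimme, 1 atm) above the separated molecules at ωB97M-V/def2-TZVP//B3LYP-D3(BJ)/def2-SVP in the gas phase. With the other standard state, the computed value is a 38.1 kcal/mol barrier in free energy (low modes after Grimme, 1 M) above the separated molecules at ωB97M-V/def2-TZVP//B3LYP-D3(BJ)/def2-SVP in the gas phase.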